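`CC(C)/[CH:1]=[S+:7]/[O-:4].C1CC([CH:2]=[CH2:9])C1`

Before trusting any number, read the drawings. In `CC(C)/[CH:1]=[S+:7]/[O-:4]`, C1 carries an isopropyl group and is doubly bonded to S7, which carries O4. The alkene partner has a methylene end, C9, and a second end, C2, which bears the group that varies: cyclobutyl in `[CH2:9]=[CH:2]C1CCC1`, 3-chlorophenyl in `[CH2:9]=[CH:2]c1cccc(Cl)c1`. Two new bonds are needed, C1-C9 and O4-C2, and a ring of five atoms closes through C1, S7, O4, C2 and C9. Meanwhile C1-S7 and C9-C2 each drop to a single bond. The change therefore sits directly on a reacting atom: C2 gains a bond itself, and its neighbour C9 gains the other.

Three things have to be known. Does the group on C2 alter the barrier, and in which direction? Does it touch O4-C2 alone, or C1-C9 as well? Does it move the place where the step ends?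

An energy means little until its terms are stated: unless something else is named, an energy here is an electronic energy at ωB97M-V/def2-TZVP on geometries from B3LYP-D3(BJ)/def2-SVP in the gas phase, and a barrier is counted from the separated molecules. In the calculation, going from the cyclobutyl member to the 3-chlorophenyl member lowers the barrier in electronic energy above the separated molecules at ωB97M-V/def2-TZVP//B3LYP-D3(BJ)/def2-SVP in the gas phase by 2.4 kcal/mol, from 17.7 kcal/mol to 15.3 kcal/mol.

That is one number, and a sceptic wants the structures behind it. The group stands on C2. The bond to ask about next is O4-C2. The optimised structures answer for its length: O4-C2 at the transition state of the 3-chlorophenyl member, 2.47 Å, is longer than that bond at the transition state of the cyclobutyl member, 2.30 Å. What about the new bond at the methylene end? Here the calculation finds that C1-C9 at the transition state of the cyclobutyl member, 2.18 Å, is longer than that bond at the transition state of the 3-chlorophenyl member, 2.10 Å.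

Lengths alone leave open how much bonding has actually developed, and for that a scale is needed: bond orders are Wiberg bond orders in the IAO basis, at B3LYP-D3(BJ)/def2-SVP. How far have the forming bonds come, taken as a pair? In these structures, the mean share of their change in bond order that the two forming bonds have made at the transition state of the cyclobutyl member, 33%, and that at the transition state of the 3-chlorophenyl member, 33%, are about the same. How evenly is that progress shared between them? The computed answer is that the synchronicity at the transition state of the 3-chlorophenyl member, 0.60, is smaller than that at the transition state of the cyclobutyl member, 0.80. Which bond has the advantage in the aryl case? Here, C1-C9 is further along than O4-C2 at the transition state of the 3-chlorophenyl member. And where on the path do the two saddle points stand? The calculation places them plainly: the transition state is early in both members.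

There remains the end of the step. Comparing the two products with their starting molecules, the reaction energy in electronic energy between the separate, relaxed molecules of the two sides at ωB97M-V/def2-TZVP//B3LYP-D3(BJ)/def2-SVP in the gas phase for the 3-chlorophenyl member, -35.9 kcal/mol, is higher than that for the cyclobutyl member, -39.0 kcal/mol.

One more check concerns the barriers on the geometries' own terms. For these, the barrier in electronic energy above the separated molecules at B3LYP-D3(BJ)/def2-SVP in the gas phase for the cyclobutyl member, 6.7 kcal/mol, is higher than that for the 3-chlorophenyl member, 3.5 kcal/mol.

Does the O4-C2 distance at the transition state go along with the barrier in this pair?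

In this pair the lower barrier in electronic energy above the separated molecules at ωB97M-V/def2-TZVP//B3LYP-D3(BJ)/def2-SVP in the gas phase goes with the longer O4-C2 distance at the transition state.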